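Which bonds have to be made and broken in `C[C@H:8]1[CH:2]=[C:6](C=O)[CH2:9][C:3]1=[O:7]>>C/[CH:8]=[CH:2]/[C:6](C=O)=[CH2:9].[C-:3]#[O+:7]`? Two bonds break, C8-C3 and C9-C3, both at the ketone carbon C3. As drawn, from left to right, this step is a cheletropic loss of carbon monoxide from a cyclic ketone to a diene. What do you have on the left? A five-membered ring carrying a ketone, an aldehyde group and a methyl group. C3 is the ketone carbon, double-bonded to O7. C8 carries the methyl group and one hydrogen, and it is a stereocentre as drawn. C9 is a methylene carbon, and C6 bears the aldehyde group. And on the right? Two molecules. One is an open-chain diene with the aldehyde group still on C6. There, C2-C6 drops to a single bond, while C8-C2 and C6-C9 each rise to a double bond. C8-C2 is drawn trans, and C9 is now a methylene end. The other molecule is carbon monoxide, with C3 triple-bonded to O7, a formal minus charge on C3 and a formal plus charge on O7.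
All energies are electronic energies in the gas phase; both levels are run on one set of geometries, from B3LYP-D3(BJ)/def2-SVP; each reaction energy is taken between the separate, relaxed molecules of the two sides. From M06-2X/def2-TZVP to ωB97M-V/def2-TZVP this step's reaction energy goes from 23.0 kcal/mol to 24.5 kcal/mol; the shift is +1.5 kcal/mol. Over 454 counted steps of this class, shifts run from +1.0 kcal/mol to +2.6 kcal/mol in eight cases of ten, with a median of +1.8 kcal/mol; this step, one of those counted, lies inside that span. For a further step of this class, the estimate of the reaction energy at ωB97M-V/def2-TZVP is the value at M06-2X/def2-TZVP plus 1.8 kcal/mol, usually to within 0.8 kcal/mol, that span's farthest reach from its median; the margin tells how well the one level can stand in for the other in this class, not how accurate either is. On this step: 23.0 kcal/mol plus 1.8 kcal/mol gives 24.8 kcal/mol; at ωB97M-V/def2-TZVP the calculation gives 24.5 kcal/mol, a gap of 0.3 kcal/mol, inside the margin.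

How often such an estimate holds was counted on some computed cases of the class; for further cases it may hold less often.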